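At what point of its path does the saddle point of the step `[CH:6]#[N+:3][NH-:4].CCO[C:5]#[CH:8]>>CCO[c:5]1[nH:4][n:3][cH:6][cH:8]1` stand, and how does that point compare with those of its class and go with the reaction energy?

Two bonds have to be made, C6-C8 and N4-C5, and as drawn no bond breaks outright. C6-N3 and C8-C5 stand as triple bonds on the left of the arrow and as bonds of a ring on the right. As drawn, from left to right, this step is a 1,3-dipolar cycloaddition of a nitrile imine to an alkyne.

One reactant, `[CH:6]#[N+:3][NH-:4]`, is a chain of three heavy atoms. C6 stands at one end, carries one hydrogen and is joined to N3 by the triple bond. N3, the middle atom, bears the formal positive charge and no hydrogen. N4 stands at the other end, bears the formal negative charge and carries one hydrogen. Each end of this reactant has hydrogen as its one substituent.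

The other reactant, `CCO[C:5]#[CH:8]`, holds the triple bond C8-C5. C5 carries an ethoxy group, bonded through its oxygen, and C8 is the terminal carbon, with one hydrogen. The two ends of this triple bond differ as drawn: one bears oxygen, the other hydrogen.

The labels fix how the ends meet: C6 joins C8, the carbon with the hydrogen, and N4 joins C5, the carbon with the ethoxy group. At the saddle point the reacting atoms C6, N3, N4, C5 and C8 form a ring of five atoms.

The product, `CCO[c:5]1[nH:4][n:3][cH:6][cH:8]1`, holds a five-membered ring that runs N3, N4, C5, C8, C6 and back to N3. C5 there has the ethoxy group and stands next to N4, which carries its hydrogen. C8 and C6, the two neighbouring ring carbons, carry one hydrogen each, and N3, between N4 and C6, carries none. The formal charges of the reactant are gone from the drawing of the product.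

A bond's progress is the share made of its change in Wiberg bond order from end to end of the path; the energies, electronic, in the gas phase, at B3LYP-D3(BJ)/def2-SVP, count from the complex of the two partners. 14.1 kcal/mol up to the saddle point, -109.5 kcal/mol from end to end of the path. At the saddle point C6-C8 measures 2.43 Å (bond order 0.21) and N4-C5 measures 2.33 Å (bond order 0.19). The 149 steps of its class, computed alike, have a median of 15% for how far the two forming bonds have come at the saddle point, and eight of ten lie between 13% and 17%; here it is 16% on the mean: this step lies at the upper edge of that span. Cut in two at their median reaction energy, -107.9 kcal/mol, these steps part so: the more downhill half has its saddle points at a median of 14%, the other half at 16%: in this class the two halves do not part clearly; this step is of the more downhill half. Over 87 classes computed alike the classes' saddle points lie at a median of 27% in the most downhill third of the classes, by their median reaction energies (-107.9 kcal/mol to -31.5 kcal/mol), of 39% in the middle third and of 51% in the third at the uphill end (-9.5 kcal/mol to +39.7 kcal/mol); this step's class, at -107.9 kcal/mol, stands in the first third; for related steps textbooks know this direction, the more downhill the earlier the saddle point, as the Hammond postulate.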